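In `FC(F)(F)/[CH:7]=[CH:3]/[CH:2]=[CH2:1].O=C1C=CC(=O)[CH:4]=[C:6]1F>>O=C1C=CC(=O)[C@H:4]2[C@@H:7](C(F)(F)F)[CH:3]=[CH:2][CH2:1][C@@:6]12F` two new bonds have to be made, C1-C6 and C7-C4, and the drawing shows none broken outright. C1 is the methylene end of the diene and C7 is the carbon at its other end, which bears the trifluoromethyl group. C6 bears the fluorine atom, and C4 is its neighbour in the ring of the dienophile. C1-C2, C3-C7 and C6-C4 each drop to a single bond, and C2-C3 rises to a double bond. The two new bonds close a six-membered ring in the product, made up of C1, C2, C3, C7, C4 and C6.

The step drawn here, read from left to right, is a Diels-Alder reaction.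

The saddle point of this step and the minima on both sides were optimised at B3LYP-D3(BJ)/def2-SVP in the gas phase, and every other level named in this discussion is a single point on those geometries. At the saddle point the reacting atoms form a ring of six atoms, and the transition state is endo: the rest of the dienophile's ring, the ring that holds C6 and C4, points towards the diene's two inner carbons, C2 and C3.

How far apart do the levels put the barrier of this one saddle point? And what reaction energy does each level assign to the step? Here the level is B3LYP-D3(BJ)/def2-SVP in the gas phase, energies are told in electronic energy and a barrier is measured from the separated molecules, save where something else is named.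

Take the shifts before the barriers, beginning with the level that keeps the basis set: from B3LYP-D3(BJ)/def2-SVP to ωB97X-D/def2-SVP//B3LYP-D3(BJ)/def2-SVP the barrier, counted from the separated molecules, rises by 4.2 kcal/mol; both barriers are in electronic energy in the gas phase. Next in line, from B3LYP-D3(BJ)/def2-SVP to PBE0-D3(BJ)/def2-TZVP//B3LYP-D3(BJ)/def2-SVP the barrier, counted from the separated molecules, rises by 3.2 kcal/mol; both barriers are in electronic energy in the gas phase. For the remaining level, from B3LYP-D3(BJ)/def2-SVP to M06-2X/6-311+G(d,p)//B3LYP-D3(BJ)/def2-SVP the barrier, counted from the separated molecules, rises by 4.3 kcal/mol; both barriers are in electronic energy in the gas phase.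

The barriers themselves stand in the same order. The geometry's own level assigns the saddle point a barrier of 10.8 kcal/mol above the separated molecules, in electronic energy at B3LYP-D3(BJ)/def2-SVP in the gas phase. The first single point gives it a barrier of 15.0 kcal/mol above the separated molecules, in electronic energy at ωB97X-D/def2-SVP//B3LYP-D3(BJ)/def2-SVP in the gas phase. The second gives a barrier of 14.0 kcal/mol above the separated molecules, in electronic energy at PBE0-D3(BJ)/def2-TZVP//B3LYP-D3(BJ)/def2-SVP in the gas phase. The third leaves the saddle point with a barrier of 15.1 kcal/mol above the separated molecules, in electronic energy at M06-2X/6-311+G(d,p)//B3LYP-D3(BJ)/def2-SVP in the gas phase.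

The reaction energies remain, taken in the same sequence. The calculation finds a -42.0 kcal/mol reaction energy between the separate, relaxed molecules of the two sides, in electronic energy at B3LYP-D3(BJ)/def2-SVP in the gas phase. The first single point on the minima yields a -50.1 kcal/mol reaction energy between the separate, relaxed molecules of the two sides, in electronic energy at ωB97X-D/def2-SVP//B3LYP-D3(BJ)/def2-SVP in the gas phase. The second yields a -41.1 kcal/mol reaction energy between the separate, relaxed molecules of the two sides, in electronic energy at PBE0-D3(BJ)/def2-TZVP//B3LYP-D3(BJ)/def2-SVP in the gas phase. The third closes the series with a -44.0 kcal/mol reaction energy between the separate, relaxed molecules of the two sides, in electronic energy at M06-2X/6-311+G(d,p)//B3LYP-D3(BJ)/def2-SVP in the gas phase.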